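`C=[C:9]1[O:8][C:1](=O)[C@:6]1(C)c1ccccn1`

Let us begin with what the drawing gives us. The reactant has a four-membered ring. The ring atoms are C1, C6, C9 and O8. C6 carries a methyl group and a pyridyl ring, C1 carries the carbonyl oxygen, and C9 carries the exocyclic methylene end. O8 links C9 to C1. We write the step on the board: `C=[C:9]1[O:8][C:1](=O)[C@:6]1(C)c1ccccn1>>C=[C:9]=[O:8].C[C:6](c1ccccn1)=[C:1]=O`. The step drawn here, read from left to right, is a [2+2] cycloreversion of a 4-alkylidene beta-lactone to two ketenes. Two bonds break, C6-C9 and C1-O8. C9 and O8 end up in `C=C=O`, and C6 and C1 end up in `CC(=C=O)c1ccccn1`, which keeps the methyl group and the pyridyl ring.

What might one foresee from these structures alone? The forecaster reasoned that stretching C6-C9 would put negative character on C6 and positive character on C9. It reasoned that the pyridyl ring and the lactone carbonyl should spread the negative character, and that the lone pair of O8 should steady the positive character. The forecaster concluded that C6-C9 would lengthen well ahead of C1-O8. C1-O8 was expected to open only once O8 had given up that role. The forecaster pictured a path in two stages, with the carbon-carbon bond going in the first and the carbon-oxygen bond in the second. The forecaster expected a central transition state, with the carbon-carbon bond largely broken and the carbon-oxygen bond hardly moved there. The forecaster reasoned that breaking two bonds to make two ketenes would still be demanding, and it guessed a value for the barrier on that ground.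

Now we walk the path from the reactant end, and we fix our terms for the walk. The level is B3LYP-D3(BJ)/def2-SVP in the gas phase and the energies are given in electronic energy, unless something else is named; a barrier is counted from the minimum at the reactant end of the path. By bond order is meant the Wiberg bond order in the IAO basis. We put our finger on C6-C9 and C1-O8: 50% into the stretch of the path in which the bonds change, the electronic energy at B3LYP-D3(BJ)/def2-SVP in the gas phase stands at 45.4 kcal/mol above the minimum at the reactant end of the path; C6-C9 is 1.63 Å long (bond order 0.77), C1-O8 is 2.18 Å long (0.28).

Where does the transition state lie? The transition state lies at 60% of the stretch of the path in which the bonds change. The blind forecast that the transition state would be central does not hold: the two breaking bonds have made 62% of their change in bond order at the transition state, on average: by that measure (under 40% early, over 60% late) it is late; where it lies on the way, in per cent of the stretch, is another measure.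

How high is the pass? We find a 50.2 kcal/mol barrier in electronic energy above the minimum at the reactant end of the path at ωB97M-V/def2-TZVP//B3LYP-D3(BJ)/def2-SVP in the gas phase. Right beside it stands a 48.2 kcal/mol barrier in electronic energy above the minimum at the reactant end of the path at B3LYP-D3(BJ)/def2-SVP in the gas phase. The blind forecast of 36.0 kcal/mol for the barrier in electronic energy above the minimum at the reactant end of the path at B3LYP-D3(BJ)/def2-SVP in the gas phase lies 12.2 kcal/mol under the calculated value.

Do C1-O8 and C6-C9 change together or one after the other? The blind forecast that C6-C9 would change before C1-O8 along the path does not hold: along the path C1-O8 changes before C6-C9. C1-O8 is half changed at 34% of the stretch of the path in which the bonds change, and C6-C9 is half changed at 67% of that stretch. As to the shape of the path, the blind forecast that the path would run in two stages does not hold: along the path the bonds change in one stage.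

We return to C6-C9 and C1-O8: 76% into the stretch of the path in which the bonds change, the electronic energy at B3LYP-D3(BJ)/def2-SVP in the gas phase stands at 43.3 kcal/mol above the minimum at the reactant end of the path; C6-C9 is 2.00 Å long (bond order 0.32), C1-O8 is 2.52 Å long (0.05). At 76% of that stretch the path is not yet at its end: the energy there lies 23.6 kcal/mol above the minimum at the product end of the path. The calculation gives a 19.7 kcal/mol reaction energy in electronic energy between the minima at the two ends of the path at B3LYP-D3(BJ)/def2-SVP in the gas phase.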